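`C[S@@:5](=[O:4])[C:9](C)(C)[CH2:2]C1OCCO1`

S5 carries a methyl group and the oxygen O4, and it is bonded to C9. C9 bears two methyl groups beside S5 and C2. C2 holds two hydrogens, H2 among them, and a dioxolane ring. That ring has five members, two of them oxygen, and it is attached through the carbon between those oxygens.

The step as drawn is `C[S@@:5](=[O:4])[C:9](C)(C)[CH2:2]C1OCCO1>>C[S:5][OH:4].C[C:9](C)=[CH:2]C1OCCO1`.

As drawn, from left to right, this step is a sulfoxide syn elimination.

Read from the drawing, the H2-O4 bond forms, the H2-C2 bond breaks and the C9-S5 bond breaks, while C2-C9 rises to a double bond and S5-O4 drops to a single bond. Oxygen O4 stays on S5 and leaves with H2 in the smaller product.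

One would expect the C9-S5 bond to break more easily at this tertiary centre than at a primary one. The forecaster reasoned that the alkyl groups should stabilise the alkene carbon as it develops. The acetal ring should be largely a spectator. The forecaster concluded that the barrier should sit toward the lower end for a step of this type. For the overall energy, the forecaster reasoned that trading a carbon-sulfur bond and a carbon-hydrogen bond for an oxygen-hydrogen bond and a pi bond should cost energy. The trisubstituted alkene should still make this case comparatively favourable.

A barrier is only defined once its kind of energy, its zero and its level are stated. What follows is electronic energy at ωB97M-V/def2-TZVP on geometries from B3LYP-D3(BJ)/def2-SVP in the gas phase, with each barrier counted from the reactant at its lowest located minimum, wherever nothing else is named. The calculation gives the step a barrier of 32.8 kcal/mol at ωB97M-V/def2-TZVP//B3LYP-D3(BJ)/def2-SVP in the gas phase, in electronic energy, above the reactant at its lowest located minimum. For the height of this saddle point, the blind forecast of 27.0 kcal/mol for the barrier in electronic energy above the reactant at its lowest located minimum at ωB97M-V/def2-TZVP//B3LYP-D3(BJ)/def2-SVP in the gas phase lies 5.8 kcal/mol under the calculated value.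

The same saddle point can be taken up once more. The barrier in electronic energy above the reactant at its lowest located minimum in the gas phase, always with the saddle point and the minima on both sides as optimised at B3LYP-D3(BJ)/def2-SVP, comes to 21.0 kcal/mol at B3LYP-D3(BJ)/def2-SVP, 27.8 kcal/mol at M06-2X/6-31G(d), 23.4 kcal/mol at PBE0-D3(BJ)/def2-SVP, 25.7 kcal/mol at ωB97X-D/def2-SVP and 32.8 kcal/mol at ωB97M-V/def2-TZVP. Each of these figures can then be set against the first in that list. With B3LYP-D3(BJ)/def2-SVP as the reference, PBE0-D3(BJ)/def2-SVP//B3LYP-D3(BJ)/def2-SVP gives a barrier, counted from the reactant at its lowest located minimum, that is 2.4 kcal/mol higher, in electronic energy in the gas phase. With B3LYP-D3(BJ)/def2-SVP as the reference, ωB97X-D/def2-SVP//B3LYP-D3(BJ)/def2-SVP gives a barrier, counted from the reactant at its lowest located minimum, that is 4.7 kcal/mol higher, in electronic energy in the gas phase. With B3LYP-D3(BJ)/def2-SVP as the reference, M06-2X/6-31G(d)//B3LYP-D3(BJ)/def2-SVP gives a barrier, counted from the reactant at its lowest located minimum, that is 6.8 kcal/mol higher, in electronic energy in the gas phase.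

There remains the place where the step leads. The path ends with a 7.9 kcal/mol reaction energy at ωB97M-V/def2-TZVP//B3LYP-D3(BJ)/def2-SVP in the gas phase, in electronic energy, between the minima at the two ends of the path. Beside it stands a 0.3 kcal/mol reaction energy at B3LYP-D3(BJ)/def2-SVP in the gas phase, in electronic energy, between the minima at the two ends of the path. The step also has a 20.5 kcal/mol reaction energy at ωB97M-V/def2-TZVP//B3LYP-D3(BJ)/def2-SVP in the gas phase, in electronic energy, between the separate, relaxed molecules of the two sides. The blind forecast of 4.0 kcal/mol for the reaction energy in electronic energy between the separate, relaxed molecules of the two sides at ωB97M-V/def2-TZVP//B3LYP-D3(BJ)/def2-SVP in the gas phase lies 16.5 kcal/mol under the calculated value.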